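`FC(F)(F)c1cccc([N:8]=[N+:5]=[N-:6])c1.C[C:7]#[C:9]Br`

Two bonds have to be made here: N8-C9 forms and N6-C7 forms, and each joins one end of a chain of three nitrogens to one end of a carbon-carbon triple bond. No atom leaves: every atom of the two reactants stands in the product. Three further bonds keep their atoms and end up as ring bonds, N8-N5 and N5-N6, drawn as double bonds in the azide, and C9-C7, drawn as the triple bond of the alkyne.

The first reactant is `FC(F)(F)c1cccc([N:8]=[N+:5]=[N-:6])c1`, an aryl azide. Its chain runs N8, N5, N6 and hangs from a benzene ring by N8. As drawn, N5 carries the positive formal charge and N6, the terminal atom, carries the negative one. A trifluoromethyl group sits on the benzene ring, meta to the carbon that bears N8, with one ring carbon between the two substituents. It is attached to none of the reacting atoms.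

The second reactant is `C[C:7]#[C:9]Br`, bromopropyne. C7 bears a methyl group and C9 bears a bromine atom, so the triple bond has no hydrogen on either end.

The product, `C[c:7]1[n:6][n:5][n:8](-c2cccc(C(F)(F)F)c2)[c:9]1Br`, is a triazole with a five-membered ring. Going round it, the atoms run C7, N6, N5, N8, C9 and back to C7. The aryl group stays on N8, which is now a ring nitrogen, and the trifluoromethyl group stays meta on the benzene ring. The bromine atom stays on C9, the neighbour of N8, and the methyl group stays on C7, the neighbour of N6. N5 lies between N6 and N8 and carries no substituent. The aryl group and the bromine atom thus stand on adjacent ring atoms, as do the bromine atom and the methyl group.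

This reaction's class has a card, which rests on 56 reactions of our own computing; each is, as drawn, a 1,3-dipolar cycloaddition of an azide to an alkyne, and has a path that joins its two ends; all of them pair an azide with an internal alkyne or ethyne. Energies are electronic energies at ωB97M-V/def2-TZVP//B3LYP-D3(BJ)/def2-SVP in the gas phase; a barrier counts from the separated molecules. On the card the middle eight tenths of the barriers run from 15.1 kcal/mol to 21.6 kcal/mol, around a median of 20.0 kcal/mol. The card's test on itself: each member is left out in turn and given the median of the others; the mean absolute error is 2.0 kcal/mol, and 75% of the estimates lie within two kcal/mol. Left out in its turn, this reaction is given 19.9 kcal/mol. The calculation gives a barrier of 21.3 kcal/mol. That lies inside the span of the card's middle eight tenths. The estimate missed by 1.4 kcal/mol, too low; that is smaller than the card's mean error of 2.0 kcal/mol. At the saddle point, N8-C9 measures 2.15 Å to 2.30 Å in eight of ten of the card's reactions, 2.23 Å by the card's estimate and 2.26 Å in the calculation; N6-C7 measures 2.12 Å to 2.25 Å in eight of ten of the card's reactions, 2.16 Å by the card's estimate and 2.15 Å in the calculation. By how far its bonds have changed, this is an early transition state.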